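`O=[S:5]1(=O)[CH2:2][CH:1]=[CH:4][C@@H:8]1C1CCC1>>O=[S:5]=O.C1CC(/[CH:8]=[CH:4]/[CH:1]=[CH2:2])C1`

`O=[S:5]1(=O)[CH2:2][CH:1]=[CH:4][C@H:8]1c1ccc(Br)cc1>>O=[S:5]=O.Brc1ccc(/[CH:8]=[CH:4]/[CH:1]=[CH2:2])cc1`

Taken from left to right as drawn, each of the two reactions is a cheletropic loss of sulfur dioxide from a 3-sulfolene to a diene.

Same core in the cyclobutyl member and the 4-bromophenyl member: the left-hand side is a single molecule, a five-membered ring of one sulfur and four carbons. The ring runs S5, C2, C1, C4, C8, with C8 bonded to S5 as well. S5 carries two oxygens, and the ring's double bond is C1-C4. The right-hand side of each holds two molecules: sulfur dioxide, made of S5 and its two oxygens, and an open-chain diene with the carbon chain C8, C4, C1, C2.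

C2-S5 and C8-S5 are gone on the right. C1-C4 drops to a single bond. C2-C1 rises to a double bond, and C4-C8 rises to a double bond.

The one thing changed from member to member is the group on C8: cyclobutyl in the cyclobutyl member, 4-bromophenyl in the 4-bromophenyl member. Cyclobutyl is a saturated four-carbon ring, attached through one of its carbons. 4-Bromophenyl is a benzene ring with bromine opposite the point of attachment. On the left-hand side the group sits directly on C8, one of the two carbons bonded to S5. On the right-hand side it sits on that same atom, now one end of the diene, and the other end, C2, is a bare methylene end.

Both reaction energies are defined alike: the difference between the separate, relaxed molecules of the two sides, with the left-hand side subtracted; the same structures, those optimised at B3LYP-D3(BJ)/def2-SVP, are used at both levels; only the level changes; the reaction energies stay electronic and in the gas phase; two reaction energies within 1.0 kcal/mol of each other are too close to call; otherwise the more negative one is named as the lower.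

The reaction energies at B3LYP-D3(BJ)/def2-SVP are 8.4 kcal/mol (the cyclobutyl member) and 3.4 kcal/mol (the 4-bromophenyl member); the two differ by 5.0 kcal/mol, with the 4-bromophenyl member the lower.

At B3LYP-D3(BJ)/def2-TZVP the cyclobutyl member shows a reaction energy of 11.7 kcal/mol, the 4-bromophenyl member one of 7.4 kcal/mol: the 4-bromophenyl member is lower in reaction energy by 4.3 kcal/mol.

The difference, the 4-bromophenyl member's reaction energy less the cyclobutyl member's, is itself a reaction energy: that of a formal exchange, the 4-bromophenyl member's reaction run forwards and the cyclobutyl member's run backwards.

The cyclobutyl member's reaction energy shifts by +3.3 kcal/mol between B3LYP-D3(BJ)/def2-SVP and B3LYP-D3(BJ)/def2-TZVP; the 4-bromophenyl member's shifts by +4.0 kcal/mol; with its sign, the difference is -5.0 kcal/mol before and -4.3 kcal/mol after the change, 0.7 kcal/mol apart.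

From 294 reactions of this class 438 pairs were formed and counted: signs aside, the median is 4.2 kcal/mol for a reaction energy's shift and 0.6 kcal/mol for a difference's change, and 1.3 kcal/mol bounds the change in eight pairs out of ten; a lower member can be named at B3LYP-D3(BJ)/def2-SVP in 330 pairs: at B3LYP-D3(BJ)/def2-TZVP the same member is lower in 299, the other in none, and the call is too close in 31; the pairs counted for the class include this pair.

For a pair of the class that was not counted, the difference at B3LYP-D3(BJ)/def2-SVP serves as the estimate at B3LYP-D3(BJ)/def2-TZVP, to within 1.3 kcal/mol eight times out of ten; the ranking is kept in 299 of 330 ranked pairs; single reaction energies are shifted at least twice as much, 4.2 kcal/mol against 0.6 kcal/mol in the median; the 1.3 kcal/mol reflects how the differences scatter, not how accurate either level is.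

Held against that rule, this pair's difference changes by 0.7 kcal/mol, within the rule's 1.3 kcal/mol; the ranking is the same both times: the 4-bromophenyl member lies lower at B3LYP-D3(BJ)/def2-SVP and at B3LYP-D3(BJ)/def2-TZVP.

How often such an estimate holds was counted on some computed cases of the class; for further cases it may hold less often.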